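Bonds to make and to break, by atom label, start from this drawing: `C[C:8]1=[CH:5]C[CH:4]=[CH:3]1.N#C[C:6]#[CH:1]>>C[C:8]1=[CH:3][C@H:4]2C[C@@H:5]1[CH:1]=[C:6]2C#N`. The step drawn here, read from left to right, is a Diels-Alder reaction with an alkyne as the dienophile. The diene `C[C:8]1=[CH:5]C[CH:4]=[CH:3]1` is methylcyclopentadiene, a five-membered carbon ring. Its double bonds are C5-C8 and C3-C4, C8 carries the methyl group, and an unlabelled methylene carbon links C4 and C5. The alkyne `[CH:1]#[C:6]C#N` is cyanoacetylene: C6 carries the cyano group and C1 carries one hydrogen. The two combine into one product, the bridged bicyclic molecule `C[C:8]1=[CH:3][C@H:4]2C[C@@H:5]1[CH:1]=[C:6]2C#N`. Two bonds are new on the product side. C5-C1 joins the hydrogen-bearing end of the alkyne to the ring carbon beside C8, and C4-C6 joins the cyano-bearing end to the other end of the diene. No pair of atoms bonded on the left comes apart on the right. C5-C8 drops to a single bond and C3-C4 drops to a single bond, while C8-C3 rises to a double bond. C1-C6, a triple bond on the left, is a double bond on the right. The product has a six-membered carbon ring, and the methylene carbon bridges it. C4 and C5 each carry one hydrogen there and are drawn as stereocentres. All energies are electronic energies in the gas phase; reaction energies are differences between the separate, relaxed molecules of the two sides; only the level of the energy changes: the geometries are those of B3LYP-D3(BJ)/def2-SVP. From M06-2X/def2-TZVP to ωB97M-V/def2-TZVP this step's reaction energy goes from -37.4 kcal/mol to -41.3 kcal/mol; that is a shift of -3.9 kcal/mol. Over 121 counted steps of this class, shifts run from -5.1 kcal/mol to -3.3 kcal/mol in eight cases of ten, with a median of -4.1 kcal/mol; among those counted, this step lies inside that span. Given a further step of the class, the estimate of the reaction energy at ωB97M-V/def2-TZVP is the value at M06-2X/def2-TZVP less 4.1 kcal/mol; the margin is 1.0 kcal/mol (how far the span above reaches from its median); the margin tells how well the one level can stand in for the other in this class, not how accurate either is. For this step the rule yields -37.4 kcal/mol less 4.1 kcal/mol, that is -41.5 kcal/mol; at ωB97M-V/def2-TZVP the calculation gives -41.3 kcal/mol, 0.2 kcal/mol away, inside the margin.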